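`Fc1c(F)c(F)c(C[C:1]#[CH:8])c(F)c1F.C[B:4](C)[Cl:2]`

The alkyne has a terminal carbon, C8, that carries one hydrogen, and an internal carbon, C1, that carries a methylene group; the methylene group links C1 to a benzene ring with five fluorine atoms. The boron atom B4 of the other molecule carries two methyl groups and the chlorine atom Cl2. The step as drawn is `Fc1c(F)c(F)c(C[C:1]#[CH:8])c(F)c1F.C[B:4](C)[Cl:2]>>C[B:4](C)/[CH:8]=[C:1](/Cc1c(F)c(F)c(F)c(F)c1F)[Cl:2]`. As drawn, from left to right, this step is a haloboration of an alkyne, boron and the halogen adding to one side over four centres. Reading the two sides against each other, boron ends on C8 and chlorine on C1, while the methylene group stays on C1 and the hydrogen on C8. Two bonds form, C8-B4 and C1-Cl2, and B4-Cl2 breaks.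

Several questions open here. How high is the saddle point that connects the two sides? From which starting point is its height counted? What becomes of the number at other levels of theory and in a continuum medium? And where does the step end in energy?

A height needs a convention: the setting, unless another is named: electronic energy, ωB97M-V/def2-TZVP//B3LYP-D3(BJ)/def2-SVP, the gas phase, with a barrier measured from the separated molecules. The step has a 15.0 kcal/mol barrier at ωB97M-V/def2-TZVP//B3LYP-D3(BJ)/def2-SVP in the gas phase, in electronic energy, above the separated molecules. The two molecules can also meet first and form a complex, the minimum at the reactant end of the path. That second zero carries a 21.2 kcal/mol barrier at ωB97M-V/def2-TZVP//B3LYP-D3(BJ)/def2-SVP in the gas phase, in electronic energy, above the complex of the two partners. How far apart do the two zeros lie? Counted from the complex of the two partners the barrier in electronic energy at B3LYP-D3(BJ)/def2-SVP in the gas phase is 9.3 kcal/mol higher than counted from the separated molecules. One caution: in a basis of this size each partner borrows the other's basis functions once the two are close, which lowers the complex and the transition state by a few kcal/mol against the separated molecules (basis-set superposition).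

The next question concerns the level of theory. The geometries stay fixed, and only the energy evaluated on them changes. On the geometries optimised at B3LYP-D3(BJ)/def2-SVP, the saddle point's and those of the minima on both sides, the barrier in electronic energy above the separated molecules in the gas phase comes to 11.1 kcal/mol at B3LYP-D3(BJ)/def2-SVP, 14.5 kcal/mol at M06-2X/6-31G(d), 8.4 kcal/mol at PBE0-D3(BJ)/def2-SVP, 11.6 kcal/mol at PBE0-D3(BJ)/def2-TZVP and 15.0 kcal/mol at ωB97M-V/def2-TZVP. Three comparisons come next. In the first comparison, from B3LYP-D3(BJ)/def2-SVP to M06-2X/6-31G(d)//B3LYP-D3(BJ)/def2-SVP the barrier, counted from the separated molecules, rises by 3.4 kcal/mol; both barriers are in electronic energy in the gas phase. In the second, from B3LYP-D3(BJ)/def2-SVP to PBE0-D3(BJ)/def2-SVP//B3LYP-D3(BJ)/def2-SVP the barrier, counted from the separated molecules, falls by 2.7 kcal/mol; both barriers are in electronic energy in the gas phase. In the third, from B3LYP-D3(BJ)/def2-SVP to PBE0-D3(BJ)/def2-TZVP//B3LYP-D3(BJ)/def2-SVP the barrier, counted from the separated molecules, moves by 0.5 kcal/mol: the two values count as about the same; both barriers are in electronic energy in the gas phase.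

A continuum medium comes in last, with two models for each of two solvents. Going from the gas phase to a conductor-like polarizable continuum model of toluene at B3LYP-D3(BJ)/def2-SVP, in electronic energy, moves the barrier, counted from the separated molecules, by 0.7 kcal/mol: the two values count as about the same. Next, going from the gas phase to the SMD (solvation model based on density) continuum model of toluene at B3LYP-D3(BJ)/def2-SVP, in electronic energy, moves the barrier, counted from the separated molecules, by 0.7 kcal/mol: the two values count as about the same. For the second solvent, going from the gas phase to a conductor-like polarizable continuum model of acetonitrile at B3LYP-D3(BJ)/def2-SVP, in electronic energy, lowers the barrier, counted from the separated molecules, by 1.6 kcal/mol. Finally, going from the gas phase to the SMD (solvation model based on density) continuum model of acetonitrile at B3LYP-D3(BJ)/def2-SVP, in electronic energy, lowers the barrier, counted from the separated molecules, by 1.9 kcal/mol.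

Where does the step lead? The path has a -8.8 kcal/mol reaction energy at B3LYP-D3(BJ)/def2-SVP in the gas phase, in electronic energy, between the minima at the two ends of the path. It also has a -7.9 kcal/mol reaction energy at ωB97M-V/def2-TZVP//B3LYP-D3(BJ)/def2-SVP in the gas phase, in electronic energy, between the minima at the two ends of the path.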